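Start with the bonds that have to be made and broken: in `COC[C:4](=[CH2:1])[CH2:3][S@+:5](C)[CH2-:9]>>COC[C:4]([CH2:1][CH2:9][S:5]C)=[CH2:3]` you have to make C1-C9 and you have to break C3-S5. As drawn, from left to right, this step is a [2,3]-sigmatropic rearrangement of an allylic sulfonium or ammonium ylide.

What are you looking at on the left? The reactant is an ylide: S5 bears a formal positive charge, C9 is a methylene carbon on S5 with a formal negative charge, and the molecule as a whole has no net charge. What sits on S5? Three carbons: C9, C3 and a methyl group, and S5 is drawn with a defined configuration. C3 is a methylene carbon that links S5 to C4. And C4? It is joined by a double bond to C1, a methylene end, and it also carries a methoxymethyl group. That group and the methyl group on sulfur stand outside the bonds that change.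

Now read along the chain of reacting atoms: C1, C4, C3, S5, C9. The two ends of this chain, C1 and C9, are the atoms that have to join, and at the saddle point the reacting atoms form a ring of five atoms.

What is new in the product? The new C1-C9 bond links the old methylene end to the ylide carbon. C4-C3 rises to a double bond, which makes C3 the new methylene end, and C1-C4 drops to a single bond. S5 now bears just C9 and the methyl group, with no formal charge, and C9 has no formal charge either.

Gas phase, electronic energies, barriers from the reactant at its lowest located minimum; the geometries come from B3LYP-D3(BJ)/def2-SVP. 3.1 kcal/mol at B3LYP-D3(BJ)/def2-SVP, 3.2 kcal/mol at B3LYP-D3(BJ)/def2-TZVP: this step's barrier moves by +0.1 kcal/mol between the two. The class's own record, 31 steps computed alike: a median move of +1.7 kcal/mol, eight of ten from -0.1 kcal/mol to +2.3 kcal/mol: this step lies inside that span. The barrier at B3LYP-D3(BJ)/def2-SVP with the class's median added came within 1.8 kcal/mol of the barrier at B3LYP-D3(BJ)/def2-TZVP in eight of ten or more of these steps: allow for as much on a next step of the class. This step's own sum, 4.8 kcal/mol, misses its barrier at B3LYP-D3(BJ)/def2-TZVP by 1.6 kcal/mol: within the allowance; taken as it is, the barrier at B3LYP-D3(BJ)/def2-SVP misses that at B3LYP-D3(BJ)/def2-TZVP by 0.1 kcal/mol; this step is itself among the 31 steps counted.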